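`c1cnc([nH]1)[C@H]1CN([C@]2([C@]1(C#N)C(c1c[nH]c3c1cccc3)=O)c1cc(c[c:1]c1N(C2=O)C[CH:2]=[CH2:6])Br)C`

In the structures as drawn, the radical carbon C1 is an aromatic ring carbon next to the ring carbon that bears the lactam nitrogen, and that nitrogen carries the allyl group with C2 and its terminal methylene C6. The step reads `c1cnc([nH]1)[C@H]1CN([C@]2([C@]1(C#N)C(c1c[nH]c3c1cccc3)=O)c1cc(c[c:1]c1N(C2=O)C[CH:2]=[CH2:6])Br)C>>c1ccc2[nH]cc(C([C@@]3([C@H](CN(C)[C@]43c3c5[c:1](cc(c3)Br)[CH2:6][CH:2]CN5C4=O)c3ncc[nH]3)C#N)=O)c2c1`. As drawn, the step is an attack of an aryl radical on an allyl group that closes a six-membered ring. C6-C1 forms, C6-C2 becomes a single bond, and the product carries its radical on C2.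

The forecaster reasoned that aryl radicals were very reactive and that turning the alkene pi bond into a carbon-carbon sigma bond would release much energy, so the intrinsic barrier should be small. The forecaster argued that the short tether would raise the barrier above that of an intermolecular addition, since the alkene should have to turn for C6 to meet the radical lobe. It reasoned that the ring constraint should compress the forming bond slightly against an open intermolecular approach.

The optimised saddle point has C6-C1 of length 2.34 Å at the transition state. The guess of 2.29 Å for C6-C1 proved 0.05 Å too short. The new bond in the product shows a C6-C1 length of 1.51 Å at the path's end. For the alkene bond, the three structures give C6-C2 at 1.32 Å at the reactant end, C6-C2 at 1.35 Å in the transition structure and C6-C2 at 1.49 Å at the product end of the path.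

Now the energies. Barriers start from the starting minimum, in gas-phase electronic energy. The source of geometries and energies is OrbMol v2, a neural network potential. This step has a barrier of 4.8 kcal/mol. The blind guess of 8.5 kcal/mol for the barrier lay 3.7 kcal/mol too high. For the step as a whole, the calculation gives a reaction energy that comes to -38.7 kcal/mol between the minima at either end. One initial conformer stands behind the barrier. The potential imitates ωB97M-V with def2-TZVPD.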